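`C/[N+:1]([CH2-:7])=[CH:6]\C#N.C/[CH:4]=[CH:2]/[N+](=O)[O-]>>C[N:1]1[CH2:7][C@@H:4](C)[C@H:2]([N+](=O)[O-])[C@H:6]1C#N`

`C/[N+:1]([CH2-:7])=[CH:6]\C#N.C/[CH:4]=[CH:2]/C#N>>C[N:1]1[CH2:7][C@H:4](C)[C@@H:2](C#N)[C@@H:6]1C#N`

The pair shown is made of two reactions of a single class: from left to right as drawn, a 1,3-dipolar cycloaddition of an azomethine ylide to an alkene each time.

The one change between the two structures is the group on C2: a nitro group in the nitro member, a cyano group in the cyano member. On the left-hand side of each reaction stand two molecules. One is the azomethine ylide, identical in both members, a chain of C7, N1 and C6: C7 is a methylene end with a formal negative charge, N1 bears a methyl group and a formal positive charge and is double-bonded to C6, and C6 bears a cyano group of its own. The other is an alkene with the double bond C2-C4, and C4 bears a methyl group. On the right-hand side stands one molecule, a five-membered ring of N1, C7, C4, C2 and C6. In both members the new bonds are C6-C2 and C7-C4, and C2-C4 drops to a single bond. The carbon-nitrogen double bond of the ylide is a single bond on the right-hand side, and the formal charges on N1 and C7 are gone. The changed group sits on C2 on each side, an atom whose bonds change: an alkene carbon on the left-hand side, and on the right-hand side a ring carbon joined to C6 and C4.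

In the solvent model no structure is relaxed again: reactants and products stand as optimised in the gas phase; the reaction energies compared are electronic ones, from the single level B3LYP-D3(BJ)/def2-SVP; one definition serves both members: right-hand side less left-hand side, taken between the separate, relaxed molecules of the two sides; which member has the lower, that is the more negative, reaction energy is said only for differences above 1.0 kcal/mol.

Taken in the gas phase, the reaction energy is -56.0 kcal/mol in the nitro member's case and -51.0 kcal/mol in the cyano member's: a difference of 5.0 kcal/mol, and the nitro member lies lower.

The nitro member's reaction energy in a conductor-like polarizable continuum model of acetonitrile amounts to -49.3 kcal/mol, the cyano member's to -45.7 kcal/mol: a difference of 3.6 kcal/mol, and the nitro member lies lower.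

The cyano member's reaction energy less the nitro member's equals the energy of an exchange on paper, in which the cyano member's reaction runs forwards and the nitro member's backwards.

The shifts from the gas phase to the conductor-like model of acetonitrile are +6.7 kcal/mol (the nitro member) and +5.3 kcal/mol (the cyano member); the difference reads +5.0 kcal/mol in the gas phase and +3.6 kcal/mol in the conductor-like model of acetonitrile and so changes by 1.4 kcal/mol.

The count for this class covers 381 pairs built from 354 reactions: a pair's difference changes by a median of 0.5 kcal/mol, against 4.3 kcal/mol for a reaction energy alone, both as sizes; in eight pairs out of ten the change is 1.0 kcal/mol or less; for the 298 pairs that can be ranked in the gas phase, the ranking in the conductor-like model of acetonitrile is the same in 280, reversed in none and too close to call in 18; this pair is part of that count.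

For one more pair from the class, the difference in the conductor-like model of acetonitrile can be put equal to the one in the gas phase, a rule that is off by 1.0 kcal/mol or less eight times out of ten; in 280 of the 298 ranked pairs the lower member stays the same; for a single reaction energy the median shift is 4.3 kcal/mol, two times the difference's 0.5 kcal/mol or more; agreement between the two settings is counted; the accuracy of the continuum model is a separate matter.

For this pair the rule is off by 1.4 kcal/mol, a miss outside the 1.0 kcal/mol that covers eight pairs in ten; the nitro member stays the lower member, in the gas phase and in the conductor-like model of acetonitrile.

How often such an estimate holds was counted on some computed cases of the class; for further cases it may hold less often.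

With the geometries unchanged, a better level, ωB97M-V/def2-TZVP, gives gas-phase reaction energies of -63.6 kcal/mol for the nitro member and -60.0 kcal/mol for the cyano member.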